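`[n:5]1[c:3]2[n:4]([n:1]c(c2c(=O)[nH]c1C)C(F)(F)F)-[c:9]1[c:6]([Cl:2])cc(Cl)c[c:8]1[Cl:7]`

A five-membered pyrazole ring shares an edge with a six-membered lactam ring, and N4 of the pyrazole is joined by a single bond to C9 of a chlorinated benzene ring. The structure is `[n:5]1[c:3]2[n:4]([n:1]c(c2c(=O)[nH]c1C)C(F)(F)F)-[c:9]1[c:6]([Cl:2])cc(Cl)c[c:8]1[Cl:7]`. The moving part is N4-C9, the only link between the fused pair and the benzene ring. The step is the passage of two joined aromatic rings through one plane. Next to the axis, C3 belongs to a fused ring, N1 is bare, C8 bears a chlorine and C6 bears a chlorine. Both geometries and energies were obtained with a neural network potential, OrbMol v2. The trifluoromethyl group sits on the carbon bonded to N1, while the methyl group and the lactam carbonyl lie on the remote edge of the fused pair.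

The forecaster considered the flat form, in which both ortho chlorines had to lie in the plane of the fused bicycle. Cl7 then pressed against the lone pair of N1, a moderate cost with added electrostatic repulsion, while Cl2 faced C3 and, beyond it, the lone pair of N5, which the forecaster judged the tighter side. The trifluoromethyl group was taken as too distant to touch the chlorines, and the methyl and lactam groups as remote. The forecaster found softening in the outward splay of the exocyclic bonds of the five-membered ring, in the absence of real atoms pointing at the chlorines beside N4, and in the freedom of the flat form to open angles and bend the chlorines out of plane. Conjugation across the bond was given little weight, the rings being electron-poor. The barrier was accordingly placed below that of a crowded tri-ortho biphenyl yet still substantial, and the start was pictured as almost perpendicular, with a small tilt from the unequal sides.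

The potential aims to copy ωB97M-V in def2-TZVPD. The geometry comes first, then the energy. The twist of one ring against the other is about 80° in the first minimum, 5° at the saddle point and about 85° in the second minimum. The guess for the twist at the start, 84°, lay about 4° too wide. N4-C9 is 1.41 Å in the first minimum, 1.45 Å at the saddle point and 1.41 Å in the second minimum. At the saddle point C3 faces C6 and N1 faces C8. At the transition state the torsion angle C3-N4-C9-C8 comes to -177°. The angle C3-N4-C9 reads 137° at the saddle point, against 127° in the first minimum and 127° in the second minimum. Where C3 passes C6, the nearest approach is N5···Cl2 at 2.80 Å. Where N1 passes C8, the nearest approach is N1···Cl7 at 2.71 Å. By these distances, the guess that the side of Cl2 and N5 would be the tighter one did not hold. Gas-phase electronic energy is meant, counted from the starting minimum. The turn from the first minimum to the second passes over a saddle point 29.5 kcal/mol above the start. The barrier belongs to one starting conformer. The guess for the barrier, 15.0 kcal/mol, proved 14.5 kcal/mol too low. The end lies at 0.0 kcal/mol against the start, which counts as level. One ring is symmetric about the axis in the drawing, so a turn in the opposite sense brings equivalent atoms together; it was not computed.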